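`[NH:4]=[NH:7].CC(C)/[CH:1]=[N:9]/C`

Student: How do I follow the two hydrogens when cis-diimide meets this imine?

Tutor: Let us take it slowly, and start from the bonds. Two bonds have to be made, H4-C1 and H7-N9, and two have to be broken, H4-N4 and N7-H7, in the reaction as drawn: `[NH:4]=[NH:7].CC(C)/[CH:1]=[N:9]/C>>CC(C)[CH2:1][NH:9]C.[N:4]#[N:7]`. Read the left side atom by atom. In `[NH:4]=[NH:7]`, N4 and N7 are doubly bonded, H4 is bonded to N4 and H7 is bonded to N7. In `CC(C)/[CH:1]=[N:9]/C`, C1 carries one hydrogen of its own and an isopropyl group, N9 carries a methyl group, and C1 and N9 are doubly bonded. On the right, `CC(C)[CH2:1][NH:9]C` has the former H4 on C1 and the former H7 on N9, so each end of the old double bond has taken one hydrogen, and C1-N9 drops to a single bond. What remains of the diimide is `[N:4]#[N:7]`, with N4 and N7 triply bonded and no hydrogen left on either. Nothing else on the drawing changes its partners: the isopropyl group stays on C1 and the methyl group stays on N9.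

As drawn, from left to right, this step is a transfer of two hydrogens from cis-diimide to an imine.

Keep two pairs of atoms in mind: H4 travels between N4 and C1, and H7 travels between N7 and N9. Before we ask where the transition state lies, we need two conventions. Throughout, energies are given in electronic energy at B3LYP-D3(BJ)/def2-SVP in the gas phase, unless something else is named, and a barrier is counted from the complex of the two partners. Also, the bond orders are of Wiberg's kind, in the IAO basis.

The path runs in one stage. Where on the path does the transition state lie? The transition state comes at 48% of the stretch of the path in which the bonds change. How high does it stand? The calculation finds a barrier in electronic energy above the complex of the two partners at B3LYP-D3(BJ)/def2-SVP in the gas phase that comes to 5.6 kcal/mol. Beside it stands a barrier in electronic energy above the complex of the two partners at ωB97M-V/def2-TZVP//B3LYP-D3(BJ)/def2-SVP in the gas phase that comes to 11.9 kcal/mol. And how far have the four changing bonds moved by then, counted in bond order? The four forming and breaking bonds have made 24% of their change in bond order at the transition state, on average: by that measure (under 40% early, over 60% late) it is early; where it lies on the way, in per cent of the stretch, is another measure.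

Now keep your eye on H4 between N4 and C1, and on H7 between N7 and N9: at 50% of the stretch of the path in which the bonds change the electronic energy at B3LYP-D3(BJ)/def2-SVP in the gas phase is 5.5 kcal/mol above the complex of the two partners, with H4-C1 at 1.64 Å (bond order 0.23), H7-N9 at 1.42 Å (0.32), H4-N4 at 1.17 Å (0.68), N7-H7 at 1.19 Å (0.59). Remember what each hydrogen has to reach: C1 for H4, N9 for H7. Stay with the same four bonds: at 97% of that stretch the energy is -47.6 kcal/mol, with H4-C1 at 1.11 Å (bond order 0.87), H7-N9 at 1.01 Å (0.86), H4-N4 at 1.85 Å (0.06), N7-H7 at 1.85 Å (0.05). Note that at 97% of that stretch the path is not yet at its end: the energy there lies 13.4 kcal/mol above the minimum at the product end of the path. The calculation gives a reaction energy in electronic energy between the minima at the two ends of the path at B3LYP-D3(BJ)/def2-SVP in the gas phase that comes to -61.0 kcal/mol.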